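`C/[N+:2]([CH2-:9])=[CH:5]/C#N.FC(F)(F)[C:8]#[CH:1]`

Two bonds have to be made, C5-C8 and C9-C1, and the drawing labels their atoms: `C/[N+:2]([CH2-:9])=[CH:5]/C#N.FC(F)(F)[C:8]#[CH:1]>>C[N:2]1[CH2:9][CH:1]=[C:8](C(F)(F)F)[C@@H:5]1C#N`. The step drawn here, read from left to right, is a 1,3-dipolar cycloaddition of an azomethine ylide to an alkyne. On the left stand two molecules. The ylide is a short open chain: N2 carries a methyl group and a formal positive charge, a double bond joins it to C5, and a single bond joins it to C9, a methylene end with a formal negative charge. C5 bears one hydrogen and a cyano group. The alkyne has a triple bond between C8 and C1; C8 bears a trifluoromethyl group and C1 a hydrogen. On the right stands one neutral molecule, a five-membered ring made of N2, C9, C1, C8 and C5. C5-C8 forms and closes one side of that ring, and C9-C1 forms and closes the other. No pair of atoms comes apart. C8-C1 is a double bond in the product, and the double bond between N2 and C5 is gone, those two atoms being joined there by a single bond. The formal charges are gone as well. C5 is a stereocentre in the product, drawn with one fixed configuration, and carries its hydrogen and cyano group beside N2 and C8. All energies are electronic energies in the gas phase; the geometries come from B3LYP-D3(BJ)/def2-SVP and stay the same at both levels; by reaction energy is meant the difference between the separate, relaxed molecules of the two sides. This step's reaction energy is -79.4 kcal/mol at B3LYP-D3(BJ)/def2-SVP and -71.5 kcal/mol at B3LYP-D3(BJ)/def2-TZVP: a shift of +7.9 kcal/mol. Within the class, over 482 counted steps, the shift has a median of +7.2 kcal/mol, eight of ten from +5.8 kcal/mol to +8.2 kcal/mol; this step, one of those counted, lies inside that span. For a further step of this class, the estimate of the reaction energy at B3LYP-D3(BJ)/def2-TZVP is the value at B3LYP-D3(BJ)/def2-SVP plus 7.2 kcal/mol, allowing 1.4 kcal/mol (how far the span above reaches from its median); that margin is on the change of level alone. For this step the rule yields -79.4 kcal/mol plus 7.2 kcal/mol, that is -72.2 kcal/mol; at B3LYP-D3(BJ)/def2-TZVP the calculation gives -71.5 kcal/mol, 0.7 kcal/mol away, inside the margin.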